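`FC(F)(F)O[C@H:5]1[CH:2]=[CH:3][S:7]1>>FC(F)(F)O/[CH:5]=[CH:2]/[CH:3]=[S:7]`

`Fc1ccc([C@H:5]2[CH:2]=[CH:3][S:7]2)cc1>>Fc1ccc(/[CH:5]=[CH:2]/[CH:3]=[S:7])cc1`

The two reactions shown share their class: either one, taken from left to right as drawn, is a four-electron ring opening of a 2H-thiete.

The single change between the two structures is the group on C5: a trifluoromethoxy group in the trifluoromethoxy member and a 4-fluorophenyl group in the 4-fluorophenyl member. The left-hand side of each reaction is a four-membered ring of C5, C2, C3 and S7, with C5 bearing one hydrogen besides the group. The right-hand side is an open chain that runs from C5 through C2 and C3 to S7. In both members S7-C5 breaks and the ring opens. S7-C3 rises to a double bond, which places a carbon-sulfur double bond at the end of the chain. C2-C5 rises to a double bond as well, and C3-C2 drops to a single bond. On both sides of both reactions the group is bonded directly to C5, an atom whose bonds change: through its oxygen atom in the trifluoromethoxy member and through a carbon of the benzene ring in the 4-fluorophenyl member. On the left-hand side C5 is a ring atom bonded to S7; on the right-hand side it is the chain end opposite S7. The fluorine atoms stand further off, three on the carbon beyond the oxygen in one group and one on the ring position opposite the attachment in the other.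

Both reaction energies are defined alike: the difference between the reactant and the product, each at its lowest located minimum, with the left-hand side subtracted; what is compared throughout is the reaction energy at B3LYP-D3(BJ)/def2-SVP in the gas phase; reactants and products keep the structures optimised at B3LYP-D3(BJ)/def2-SVP, where their harmonic frequencies are computed as well; which member has the lower, that is the more negative, reaction energy is said only for differences above 1.0 kcal/mol; free energy is meant at 298.15 K, with each molecule as an ideal gas at 1 atm.

For the reaction energy in electronic energy the calculation returns -12.5 kcal/mol for the trifluoromethoxy member and -14.7 kcal/mol for the 4-fluorophenyl member; the difference comes to 2.2 kcal/mol, and the lower value belongs to the 4-fluorophenyl member.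

Taken in free energy, the reaction energy is -14.1 kcal/mol in the trifluoromethoxy member's case and -15.1 kcal/mol in the 4-fluorophenyl member's; the two differ by 1.0 kcal/mol: too close to call.

On paper, the 4-fluorophenyl member's reaction forwards and the trifluoromethoxy member's backwards add up to an exchange, whose energy is the 4-fluorophenyl member's reaction energy less the trifluoromethoxy member's.

On going from electronic energy to free energy the reaction energy of the trifluoromethoxy member shifts by -1.6 kcal/mol, the one of the 4-fluorophenyl member by -0.4 kcal/mol; the difference was -2.2 kcal/mol and becomes -1.0 kcal/mol: a change of 1.2 kcal/mol.

For this class the count runs over 87 pairs, which draw on 82 reactions: this change of the kind of energy shifts a reaction energy by 0.7 kcal/mol and the difference within a pair by 0.3 kcal/mol, median sizes; in eight pairs out of ten the difference changes by at most 0.7 kcal/mol; a lower member is named in electronic energy in 64 pairs; in free energy that member stays lower in 63, gives way in none, and the call is too close in 1; the pairs counted for the class include this pair.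

For one more pair from the class, take the difference in free energy to be its value in electronic energy: within 0.7 kcal/mol of that value eight times out of ten; in 63 of the 64 ranked pairs the lower member stays the same; single reaction energies are shifted at least twice as much, 0.7 kcal/mol against 0.3 kcal/mol in the median; the counts compare one setting with the other and give no verdict on the harmonic treatment.

In this pair the difference changes by 1.2 kcal/mol, outside the rule's 0.7 kcal/mol; the ranking that can be given in electronic energy, with the 4-fluorophenyl member lower, is too close to call in free energy.

How often such an estimate holds was counted on some computed cases of the class; for further cases it may hold less often.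

With the geometries unchanged, a better level, ωB97M-V/def2-TZVP, gives electronic reaction energies of -5.8 kcal/mol for the trifluoromethoxy member and -7.1 kcal/mol for the 4-fluorophenyl member.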